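What does the step `[H]/[N:8]=[CH:5]/OCC(N)=O>>NC(=O)CO[C-:5]=[NH2+:8]` do to its atoms, and what barrier does it carry? The bonds that change in this step: a hydrogen-nitrogen bond forms and a carbon-hydrogen bond breaks; the members of its class, steps that start from one molecule, drawn from two public data sets and recomputed here, share this pattern. The class takes in which changing bonds share an atom and leaves out all else in a structure; in size the members go up to 9 non-hydrogen atoms.

N8-H5 is the bond to be made and C5-H5 the bond to be broken, and both belong to one hydrogen, H5, which starts on C5 and ends on N8. The reactant is an open chain. At one end of it stands C5, a carbon that bears H5, an oxygen and a double bond to N8. N8 is the terminal atom of the chain and bears one hydrogen of its own. The oxygen on C5 leads to a methylene group, and that methylene carries a primary amide group, which closes the other end of the chain. Neither C5 nor N8 carries a formal charge in the reactant. C5 and N8 are directly bonded, so H5 passes between neighbouring atoms. At the saddle point C5, N8 and H5 form a ring of three atoms. The product has the new N8-H5 bond: N8 now bears two hydrogens and a formal positive charge, while C5 has no hydrogen left, bears the oxygen and N8 alone, and carries a formal negative charge. The molecule is neutral overall.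

On geometries from B3LYP-D3(BJ)/def2-SVP throughout: electronic energies in the gas phase, with barriers from the minimum at the reactant end of the path. Between B3LYP/def2-SVP and B3LYP-D3(BJ)/def2-SVP this step's barrier moves by +0.1 kcal/mol: from 84.2 kcal/mol to 84.3 kcal/mol. In its class, 223 steps computed alike, the same change comes to -0.2 kcal/mol in the median and to between -0.6 kcal/mol and +0.2 kcal/mol in eight of ten: this step lies inside that span. A small median move, -0.2 kcal/mol: the allowance is what to mind; the barrier at B3LYP-D3(BJ)/def2-SVP of a next step computed alike is estimated by its barrier at B3LYP/def2-SVP with the class's median added, give or take 0.4 kcal/mol: eight of ten or more of the counted steps lay inside. Taken as it is, this step's barrier at B3LYP/def2-SVP misses the one at B3LYP-D3(BJ)/def2-SVP by 0.1 kcal/mol; the class's median added gives a sum of 84.0 kcal/mol, 0.3 kcal/mol away: within the allowance; on this step the median added makes the miss larger, not smaller. The 223 steps counted include this step.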